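The 2-pyridyl member: `C[C:2](=O)[O:8]/[CH:1]=[CH:3]\[C:7](c1ccccn1)=[O:4]>>C[C:2](=O)[O:4]/[C:7](c1ccccn1)=[CH:3]\[CH:1]=[O:8]`. The 3-furyl member: `C[C:2](=O)[O:8]/[CH:1]=[CH:3]\[C:7](c1ccoc1)=[O:4]>>C[C:2](=O)[O:4]/[C:7](c1ccoc1)=[CH:3]\[CH:1]=[O:8]`. Read from left to right, both reactions drawn here are of one class: each is a 1,5-shift of an acyl group between the two oxygens of an enol ester of a 1,3-dicarbonyl compound.

The reacting chain is the same in the 2-pyridyl member and the 3-furyl member. An acetyl group, with C2 as its carbonyl carbon, sits on the enol oxygen O8. O8 is bonded to C1, C1 is joined by a double bond to C3, C3 is bonded to C7, and C7 carries the ketone oxygen O4. In both reactions the O4-C2 bond forms and the O8-C2 bond breaks, so the acetyl group ends on O4. As drawn, C7-C3 and C1-O8 each rise to a double bond, while O4-C7 and C3-C1 each drop to a single bond. The one group that is changed is the ring on C7. C7 belongs to neither the bond that forms nor the bond that breaks; it is bonded to O4, the atom that gains the acetyl group. The 2-pyridyl member carries a six-membered ring with one nitrogen, attached through the carbon next to that nitrogen. The 3-furyl member carries a five-membered ring with one oxygen, attached through a carbon one atom removed from that oxygen. In each product, an isomer of its reactant, C7 bears the ring and the acetylated O4, and C1 with O8 forms an aldehyde end.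

Which barrier is the lower is said only for gaps over 1.0 kcal/mol; no structure is optimised anew for either level: the geometries are those of B3LYP-D3(BJ)/def2-SVP; either member's barrier starts from the reactant at its lowest located minimum; the numbers compared are electronic energies in the gas phase. For the 2-pyridyl member the barrier at B3LYP-D3(BJ)/def2-SVP is 14.4 kcal/mol, for the 3-furyl member it is 13.3 kcal/mol; the 3-furyl member's is the lower by 1.1 kcal/mol. At ωB97M-V/def2-TZVP the calculation gives 17.4 kcal/mol for the 2-pyridyl member and 16.5 kcal/mol for the 3-furyl member; with 0.9 kcal/mol between the two, the barriers are too close to call. Set against B3LYP-D3(BJ)/def2-SVP, ωB97M-V/def2-TZVP moves the 2-pyridyl member's barrier by +3.0 kcal/mol and the 3-furyl member's by +3.2 kcal/mol; the gap between the two, counted as the 3-furyl member's barrier less the 2-pyridyl member's, changes from -1.1 kcal/mol to -0.9 kcal/mol, by 0.2 kcal/mol. For the 311 pairs counted in this class, which 235 reactions make up, the same change of level moves a barrier by 1.9 kcal/mol in the median and a pair's gap by 0.4 kcal/mol, sizes without sign; eight of ten gaps move by 0.8 kcal/mol or less; counted over the 175 pairs whose gap is called at B3LYP-D3(BJ)/def2-SVP: the same order at ωB97M-V/def2-TZVP in 146, the other order in none, too close to call in 29; this pair is among those counted. With a further pair of the class in view, the gap at ωB97M-V/def2-TZVP is estimated as the gap at B3LYP-D3(BJ)/def2-SVP, plus or minus 0.8 kcal/mol in eight cases of ten; against a gap's 0.4 kcal/mol, a barrier's own median move is 1.9 kcal/mol: twice as much or more; how true either level is lies outside these numbers. Worked on this pair: a move of 0.2 kcal/mol, within the 0.8 kcal/mol that eight of ten keep; the order of the two is called at B3LYP-D3(BJ)/def2-SVP and too close to call at ωB97M-V/def2-TZVP.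

How often such an estimate holds was counted on some computed cases of the class; for further cases it may hold less often.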